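`C[Si](C)(C)[C@H:7]1[CH:1]=[CH:8][O:9]1>>C[Si](C)(C)/[CH:7]=[CH:1]/[CH:8]=[O:9]`

`CC[C@H:7]1[CH:1]=[CH:8][O:9]1>>CC/[CH:7]=[CH:1]/[CH:8]=[O:9]`

One class holds both reactions shown: taken from left to right as drawn, either one is a four-electron ring opening of a 2H-oxete.

Same in both, the trimethylsilyl member and the ethyl member: the left-hand side is a four-membered ring of C7, C1, C8 and O9 with a double bond between C1 and C8, and the right-hand side is an open-chain aldehyde with C8 as the aldehyde carbon and O9 as its oxygen. O9-C7 breaks, so the ring is gone on the right-hand side. C1-C7 rises to a double bond, O9-C8 rises to a double bond, and C8-C1 drops to a single bond. The one group changed is the substituent on C7: a trimethylsilyl group bonded through silicon in the trimethylsilyl member, an ethyl group bonded through its methylene carbon in the ethyl member. On both sides it sits directly on C7, an atom whose bonds change: a ring carbon bonded to O9 on the left-hand side, the end of the chain opposite O9 on the right-hand side.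

The four numbers rest on the structures optimised at B3LYP-D3(BJ)/def2-SVP; which member has the lower, that is the more negative, reaction energy is said only for differences above 1.0 kcal/mol; for both members the reaction energy is taken between the reactant and the product, each at its lowest located minimum, right-hand side less left-hand side; the four reaction energies are electronic energies, computed for the gas phase. The trimethylsilyl member's reaction energy at B3LYP/def2-SVP amounts to -31.1 kcal/mol, the ethyl member's to -29.0 kcal/mol; the trimethylsilyl member's reaction energy is the lower of the two, by 2.1 kcal/mol. For the reaction energy at B3LYP-D3(BJ)/def2-SVP the calculation returns -30.5 kcal/mol for the trimethylsilyl member and -29.2 kcal/mol for the ethyl member, so that the trimethylsilyl member lies 1.3 kcal/mol lower. The difference, the ethyl member's reaction energy less the trimethylsilyl member's, is what a formal exchange would cost or give: the ethyl member's reaction forwards together with the trimethylsilyl member's backwards. The step from B3LYP/def2-SVP to B3LYP-D3(BJ)/def2-SVP changes the reaction energy of the trimethylsilyl member by +0.6 kcal/mol and that of the ethyl member by -0.2 kcal/mol; that takes the difference from +2.1 kcal/mol to +1.3 kcal/mol: a change of 0.8 kcal/mol. In this class, where 368 pairs of 264 reactions are counted, 0.3 kcal/mol is the median size of a difference's change, 0.6 kcal/mol that of a reaction energy's shift; in eight pairs out of ten the change is 0.6 kcal/mol or less; ranking is possible at B3LYP/def2-SVP for 310 pairs: at B3LYP-D3(BJ)/def2-SVP the ranking comes out the same in 297, opposite in none, too close to call in 13; this pair is part of that count. Looking ahead to the next pair of this class, the difference at B3LYP-D3(BJ)/def2-SVP can be put equal to the one at B3LYP/def2-SVP, a rule that is off by 0.6 kcal/mol or less eight times out of ten; in 297 of the 310 ranked pairs the lower member stays the same; one reaction energy alone shifts by 0.6 kcal/mol in the median, at least double the 0.3 kcal/mol of a difference; the accuracy of either level is not what these counts test. This pair: a change of 0.8 kcal/mol in the difference, outside the 0.6 kcal/mol that covers eight pairs in ten; at B3LYP/def2-SVP as at B3LYP-D3(BJ)/def2-SVP, the lower reaction energy belongs to the trimethylsilyl member.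

How often such an estimate holds was counted on some computed cases of the class; for further cases it may hold less often.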